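`[CH2:6]=[N+:2]=[N-:1].C[C:5](C1CC1)=[CH2:9]>>C[C@:5]1(C2CC2)[N:1]=[N:2][CH2:6][CH2:9]1`

`[CH2:6]=[N+:2]=[N-:1].C[C:5]([N+](=O)[O-])=[CH2:9]>>C[C@@:5]1([N+](=O)[O-])[N:1]=[N:2][CH2:6][CH2:9]1`

As drawn, from left to right, either reaction is a 1,3-dipolar cycloaddition of a diazo compound to an alkene.

The single change between the two structures is one group: a cyclopropyl ring in the cyclopropyl member, a nitro group in the nitro member. Everything else is shared. In both members one partner is diazomethane, a chain with C6 bonded to the central N2 and N1 at the end; as drawn, N2 carries a plus charge and N1 a minus charge. The other partner is an alkene with a methylene end, C9, and a C5 that bears a methyl group and the changed group. Two bonds form: C6-C9 and N1-C5. C6-N2 drops to a single bond, and C9-C5 drops to a single bond. The changed group stands directly on an atom that receives a new bond. Each product is a five-membered ring of C5, N1, N2, C6 and C9, with a double bond joining N1 to N2.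

Which barrier is the lower is said only for gaps over 1.0 kcal/mol; either member's barrier starts from the separated molecules; each structure is the one optimised at B3LYP-D3(BJ)/def2-SVP, whatever the level of its energy; the numbers compared are electronic energies in the gas phase.

The cyclopropyl member comes to a barrier of 20.0 kcal/mol at B3LYP/def2-SVP, the nitro member to one of 11.8 kcal/mol; the gap is 8.2 kcal/mol, and the lower barrier is the nitro member's.

At B3LYP-D3(BJ)/def2-SVP the barrier is 13.6 kcal/mol for the cyclopropyl member and 5.6 kcal/mol for the nitro member: the two lie 8.0 kcal/mol apart, and the nitro member has the lower barrier.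

Set against B3LYP/def2-SVP, B3LYP-D3(BJ)/def2-SVP moves the cyclopropyl member's barrier by -6.4 kcal/mol and the nitro member's by -6.2 kcal/mol; the gap, the nitro member's barrier less the cyclopropyl member's, goes from -8.2 kcal/mol to -8.0 kcal/mol: a move of 0.2 kcal/mol.

With 122 pairs of 139 reactions of this class counted, the same change of level moves a barrier by 7.0 kcal/mol in the median and a pair's gap by 0.5 kcal/mol, sizes without sign; eight of ten gaps move by 1.1 kcal/mol or less; 102 of the pairs have a gap that is called at B3LYP/def2-SVP: at B3LYP-D3(BJ)/def2-SVP the order is kept in 97 of these, turned round in none and too close to call in 5; this pair is one of those counted.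

For a further pair of this class, take the gap at B3LYP/def2-SVP as the estimate of the gap at B3LYP-D3(BJ)/def2-SVP, usually to within 1.1 kcal/mol; the barriers themselves move at least twice as far: 7.0 kcal/mol in the median against 0.5 kcal/mol; how true either level is lies outside these numbers.

This pair's own move of the gap, 0.2 kcal/mol, lies within the 1.1 kcal/mol that covers eight cases of ten; the nitro member has the lower barrier at B3LYP/def2-SVP and at B3LYP-D3(BJ)/def2-SVP alike: the order holds.

How often such an estimate holds was counted on some computed cases of the class; for further cases it may hold less often.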